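On the left of `CC/[N:2]=[C:5](\C)[O:9][C:1](=O)c1cccc([N+](=O)[O-])c1>>CC[N:2]([C:5](C)=[O:9])[C:1](=O)c1cccc([N+](=O)[O-])c1`, N2 carries an ethyl group and is double-bonded to C5. C5 carries a methyl group, and O9 bridges C5 and the carbonyl carbon C1. C1 in turn carries a benzene ring with a nitro group in the meta position. The step drawn here, read from left to right, is a Mumm rearrangement. The drawing tells me what has to change: N2-C1 forms and O9-C1 breaks. C5-O9 rises to a double bond, and C5-N2 drops to a single bond. So the acyl group moves from O9 to N2, and the ethyl, methyl and aryl groups stay on the atoms that carried them.

From the structures one would expect the nitrogen lone pair to attack C1 and C1 to go briefly tetrahedral. The forecaster expected the shift to run as one concerted move. It thought the cost should lie above a simple addition but below bond homolysis. The forecaster reasoned that the nitro-bearing ring should make C1 more electrophilic and, mistakenly, that it should make the departing oxygen a better leaving fragment, though the ring stays on C1 and is not part of the fragment that leaves with O9. It thought the barrier should sit a little under that of a plain acetyl shift. The forecaster expected the step to release a clear amount of energy. It reasoned that both carbonyls of the product should draw on the nitrogen lone pair. It argued that swapping the carbon-nitrogen double bond for an amide carbonyl should bring a strong gain.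

How high is the climb? For what follows, the level is ωB97M-V/def2-TZVP//B3LYP-D3(BJ)/def2-SVP in the gas phase, the energies are given in electronic energy and a barrier is counted from the reactant at its lowest located minimum, unless something else is named. The saddle point of the shift lies at a barrier of 20.3 kcal/mol above the reactant at its lowest located minimum, in electronic energy at ωB97M-V/def2-TZVP//B3LYP-D3(BJ)/def2-SVP in the gas phase. The blind forecast of 30.0 kcal/mol for the barrier in electronic energy above the reactant at its lowest located minimum at ωB97M-V/def2-TZVP//B3LYP-D3(BJ)/def2-SVP in the gas phase proved 9.7 kcal/mol too high.

One saddle point can carry several correct barrier figures, depending on the kind of energy quoted. Next comes a barrier of 19.2 kcal/mol above the reactant at its lowest located minimum, in electronic energy with zero-point energy at ωB97M-V/def2-TZVP//B3LYP-D3(BJ)/def2-SVP in the gas phase. Enthalpy gives a barrier of 19.1 kcal/mol above the reactant at its lowest located minimum, in enthalpy at ωB97M-V/def2-TZVP//B3LYP-D3(BJ)/def2-SVP in the gas phase.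

The figure that ties a barrier to the rate of a step is the thermal cost of carrying the molecule from its starting minimum to the saddle point, entropy included. The calculation has a barrier of 19.2 kcal/mol above the reactant at its lowest located minimum, in free energy (harmonic, 1 atm) at ωB97M-V/def2-TZVP//B3LYP-D3(BJ)/def2-SVP in the gas phase. Handling the low modes separately gives a barrier of 19.3 kcal/mol above the reactant at its lowest located minimum, in free energy (low modes after Grimme, 1 atm) at ωB97M-V/def2-TZVP//B3LYP-D3(BJ)/def2-SVP in the gas phase. The standard state comes next: the harmonic route gives a barrier of 19.2 kcal/mol above the reactant at its lowest located minimum, in free energy (harmonic, 1 M) at ωB97M-V/def2-TZVP//B3LYP-D3(BJ)/def2-SVP in the gas phase, and the low-mode route gives a barrier of 19.3 kcal/mol above the reactant at its lowest located minimum, in free energy (low modes after Grimme, 1 M) at ωB97M-V/def2-TZVP//B3LYP-D3(BJ)/def2-SVP in the gas phase.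

Now to where the step leads. The step has a reaction energy of -17.5 kcal/mol between the minima at the two ends of the path, in electronic energy at B3LYP-D3(BJ)/def2-SVP in the gas phase. The calculation adds a reaction energy of -15.9 kcal/mol between the minima at the two ends of the path, in electronic energy at ωB97M-V/def2-TZVP//B3LYP-D3(BJ)/def2-SVP in the gas phase. It also reaches a reaction energy of -13.6 kcal/mol between the reactant and the product, each at its lowest located minimum, in electronic energy at ωB97M-V/def2-TZVP//B3LYP-D3(BJ)/def2-SVP in the gas phase. The blind forecast of -18.0 kcal/mol for the reaction energy in electronic energy between the reactant and the product, each at its lowest located minimum at ωB97M-V/def2-TZVP//B3LYP-D3(BJ)/def2-SVP in the gas phase proved 4.4 kcal/mol too low.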